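The bonds to be made and broken in `[BH3-:8][NH3+:6].COc1cccc([C:9](C(F)F)=[O:7])c1>>[BH2:8][NH2:6].COc1cccc([C@H:9](C(F)F)[OH:7])c1` are four: H6-O7 and H8-C9 form, while H6-N6 and B8-H8 break. As drawn, from left to right, this step is a transfer of two hydrogens from an amine borane to a carbonyl group.

The amine borane is `[BH3-:8][NH3+:6]`. Its two heavy atoms, B8 and N6, are joined by a single bond, and each bears three hydrogens and nothing else. As drawn, B8 carries a formal negative charge and N6 a formal positive charge. Of the three hydrogens on B8, H8 is the one that leaves; of the three on N6, H6 is the one that leaves.

The carbonyl partner is the ketone `COc1cccc([C:9](=[O:7])C(F)F)c1`. Its carbonyl carbon C9 is double-bonded to O7 and carries two carbon groups: a benzene ring and a difluoromethyl group, whose carbon holds two fluorine atoms and one hydrogen. The ring also bears a methoxy group, meta to the ring carbon that holds C9. In this ketone, neither C9 nor O7 bears a hydrogen.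

Across the two molecules, H8 passes from B8 to C9 and H6 passes from N6 to O7. Both hydrogens leave the amine borane, one from each heavy atom, and both arrive on the carbonyl group, one on each of its two atoms. C9-O7 drops to a single bond.

New in the products are the alcohol `COc1cccc([C@@H:9]([OH:7])C(F)F)c1`, where C9 now bears the former H8, is drawn with a defined configuration, and O7 bears the former H6, and the aminoborane `[BH2:8][NH2:6]`, where B8 and N6 each bear two hydrogens and neither atom carries a formal charge.

Both barriers are electronic energies in the gas phase, counted from the complex of the two partners, on geometries from B3LYP-D3(BJ)/def2-SVP. The two molecules first bind to a complex that lies 9.6 kcal/mol below them at B3LYP-D3(BJ)/def2-SVP; the saddle point lies above that complex and 2.2 kcal/mol below the separated molecules: hence the barriers here count from the complex. Keep basis-set superposition in mind: with a double-zeta basis, partners that sit close use each other's basis functions, so the complex and the saddle point both come out a few kcal/mol too low relative to the separated molecules. From B3LYP-D3(BJ)/def2-SVP to ωB97M-V/def2-TZVP this step's barrier goes from 7.4 kcal/mol to 9.4 kcal/mol: by +2.0 kcal/mol. The class's own record, 155 steps computed alike: a median move of +3.4 kcal/mol, eight of ten from +2.4 kcal/mol to +4.3 kcal/mol: this step lies under the lower end of that span. A next step of this class computed alike: its barrier at B3LYP-D3(BJ)/def2-SVP plus the class's median, give or take 1.0 kcal/mol, is what to expect at ωB97M-V/def2-TZVP: it held in eight of ten or more of these steps. On this step itself 7.4 kcal/mol with the median added gives 10.8 kcal/mol, 1.4 kcal/mol from the 9.4 kcal/mol at ωB97M-V/def2-TZVP: outside that allowance; with nothing added the two barriers lie 2.0 kcal/mol apart; this step is one of the 155 steps counted.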